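Read as drawn, `C[NH:7][CH3:5].C/[N:4]=[CH:2]/C>>C[N:4]([C@H:2](C)[NH:7]C)[CH3:5]` places a secondary amine beside an imine. In the amine, N7 bears one hydrogen, one unlabelled methyl group and the methyl group whose carbon is C5. In the imine, C2 and N4 share a double bond; C2 carries a methyl group and a hydrogen, and N4 carries one methyl group as its only further substituent. Neither molecule bears a formal charge, and neither contains a ring. Its class: steps of two public data sets, computed anew, in which bonds between the same elements form, break and change their order in the same pattern.

Between the labelled atoms, two bonds form, one breaks and one changes its order. C2-N7 forms, which joins the amine nitrogen to the imine carbon. N4-C5 forms, which places the methyl carbon C5 on the imine nitrogen. C5-N7 breaks, which takes that methyl group from the amine nitrogen. C2-N4 drops to a single bond. The carbon C5 keeps its three hydrogens throughout, and the hydrogen on N7 stays on that atom, so no hydrogen passes between the two molecules. The unlabelled methyl groups on N7, N4 and C2 also stay where they are drawn. The two molecules become one, and no fragment is lost. At the saddle point, the reacting atoms C2, N4, C5 and N7 form a ring of four atoms. In the product, C2 bears both N4 and N7 beside its methyl group and hydrogen, and it is drawn as a stereocentre; N4 now bears two methyl groups, and N7 bears one methyl group and its hydrogen.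

The geometries come from B3LYP-D3(BJ)/def2-SVP; the barriers, electronic energies in the gas phase, count from the separated molecules. 75.1 kcal/mol at M06-2X/def2-TZVP, 73.8 kcal/mol at ωB97M-V/def2-TZVP: this step's barrier moves by -1.3 kcal/mol between the two. Its class, 106 steps computed alike, has a median of -0.8 kcal/mol for that change, with eight of ten from -1.7 kcal/mol to 0.0 kcal/mol: this step lies inside that span. For a next step of this class computed alike: add the class's median to the barrier at M06-2X/def2-TZVP and allow for 0.9 kcal/mol: in eight of ten or more of these steps the sum lay that near the barrier at ωB97M-V/def2-TZVP. This step's own sum, 74.3 kcal/mol, misses its barrier at ωB97M-V/def2-TZVP by 0.5 kcal/mol: within the allowance; taken as it is, the barrier at M06-2X/def2-TZVP misses that at ωB97M-V/def2-TZVP by 1.3 kcal/mol; this step is itself among the 106 steps counted.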